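Start with what sits on the reacting atoms. In `CC(=O)[N-:3][N+:6](C)=[CH2:2]` the nitrogen N3 carries a formal negative charge and an acetyl group, its neighbour N6 carries a formal positive charge and a methyl group, and C2 is a bare methylene end double-bonded to N6. In `Clc1ccc([C:9]#[CH:8])cc1` the triple bond joins C8, which bears a hydrogen, to C9, which bears the chlorophenyl ring.

Which ends can meet? C2 and N3 have to reach the two alkyne carbons, and there are two ways to do it. One joins C2 to C9 and N3 to C8, and the aryl-bearing carbon ends up bonded to the methylene carbon: `CC(=O)[N-:3][N+:6](C)=[CH2:2].Clc1ccc([C:9]#[CH:8])cc1>>CC(=O)[N:3]1[N:6](C)[CH2:2][C:9](c2ccc(Cl)cc2)=[CH:8]1`. This is the substituted carbon at carbon path. The other joins C2 to C8 and N3 to C9, and the aryl-bearing carbon ends up bonded to nitrogen: `CC(=O)[N-:3][N+:6](C)=[CH2:2].Clc1ccc([C:9]#[CH:8])cc1>>CC(=O)[N:3]1[N:6](C)[CH2:2][CH:8]=[C:9]1c1ccc(Cl)cc1`. This is the substituted carbon at nitrogen path. Each product is a five-membered ring with two adjacent nitrogens. On both paths two bonds form, C2-N6 drops to a single bond, and a double bond stays between the two former alkyne carbons.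

What would one expect from these groups alone? The forecaster reasoned that the acetyl group would pull electron density from N3 and leave this partner electron-poor. It reasoned that C2 would then be the electrophilic end, with the largest coefficient in the accepting orbital. The forecaster thought that C8 would carry the larger coefficient in the donor orbital of the alkyne, and that C9 could pass developing positive character into the ring. The forecaster argued that joining C2 to C8 would link the two atoms with the largest coefficients. It judged that the opposite pairing would be a mismatch of orbitals. The forecaster expected that the substituted carbon at nitrogen path would have the lower barrier, and it guessed a figure for the gap.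

For all that follows, energies are given in electronic energy at ωB97M-V/def2-TZVP//B3LYP-D3(BJ)/def2-SVP in the gas phase and a barrier is counted from the separated molecules, unless something else is named. The blind forecast that the substituted carbon at nitrogen path would have the lower barrier holds: the barrier in electronic energy above the separated molecules at ωB97M-V/def2-TZVP//B3LYP-D3(BJ)/def2-SVP in the gas phase on the substituted carbon at nitrogen path, 9.6 kcal/mol, is lower than that on the substituted carbon at carbon path, 13.2 kcal/mol. As to the width of the gap, the blind forecast of 2.5 kcal/mol for the gap by which the substituted carbon at nitrogen path would lie below the other, both barriers taken in electronic energy above the separated molecules at ωB97M-V/def2-TZVP//B3LYP-D3(BJ)/def2-SVP in the gas phase, came out 1.1 kcal/mol too small, which counts as a hit.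

In the calculation, the barrier in electronic energy above the separated molecules at ωB97M-V/def2-TZVP//B3LYP-D3(BJ)/def2-SVP in the gas phase of the substituted carbon at carbon path lies 3.6 kcal/mol above that of the substituted carbon at nitrogen path. The substituted carbon at nitrogen path is favoured over the substituted carbon at carbon path, of the paths computed. A second pair of barriers stands beside these: the barrier in electronic energy above the separated molecules at B3LYP-D3(BJ)/def2-SVP in the gas phase on the substituted carbon at carbon path, 8.1 kcal/mol, is higher than that on the substituted carbon at nitrogen path, 3.5 kcal/mol. The two products also differ in energy: the reaction energy in electronic energy between the separate, relaxed molecules of the two sides at ωB97M-V/def2-TZVP//B3LYP-D3(BJ)/def2-SVP in the gas phase on the substituted carbon at carbon path, -63.9 kcal/mol, is lower than that on the substituted carbon at nitrogen path, -62.1 kcal/mol.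

What do the two transition states look like? For this question, by bond order is meant the Wiberg bond order in the IAO basis, by charge the IAO charge, at B3LYP-D3(BJ)/def2-SVP. The transition state is early in both paths.

How far have the two new bonds come on each path? Take the path that joins C2 to C9. C2-C9 stands at 24% of its change in bond order at the transition state of the substituted carbon at carbon path, and N3-C8 stands at 28% of its change in bond order. At the transition state of the substituted carbon at carbon path, N3-C8 and C2-C9 are about equally far along.

Now the path that joins C2 to C8. C2-C8 stands at 38% of its change in bond order at the transition state of the substituted carbon at nitrogen path, and N3-C9 stands at 12% of its change in bond order. At the transition state of the substituted carbon at nitrogen path, C2-C8 is further along than N3-C9.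

One atom remains to be asked about. N3 bears the acetyl group on both paths and ends up bonded to a different alkyne carbon on each. Side by side, the charge on N3 at the transition state of the substituted carbon at carbon path, -0.29 e, is more positive than that at the transition state of the substituted carbon at nitrogen path, -0.35 e.

Does the charge on N3 at the transition state go along with the barrier in this pair?

In this pair the lower barrier in electronic energy above the separated molecules at ωB97M-V/def2-TZVP//B3LYP-D3(BJ)/def2-SVP in the gas phase goes with the more negative charge on N3 at the transition state.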